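`N#Cc1ccc([N:9]=[N+:3]=[N-:6])cc1.c1coc([C:5]#[CH:2])n1`

What happens to this azide and alkyne cycloaddition when the 4-cyanophenyl group on N9 gives way to a methyl group?

Start with the drawing: `N#Cc1ccc([N:9]=[N+:3]=[N-:6])cc1.c1coc([C:5]#[CH:2])n1>>N#Cc1ccc(-[n:9]2[n:3][n:6][cH:2][c:5]2-c2ncco2)cc1`. The azide is a chain of three nitrogens, N9, N3 and N6, and N9 carries the 4-cyanophenyl group. In the other member the azide is `C[N:9]=[N+:3]=[N-:6]`, with a methyl group on N9 and everything else unchanged. The triple bond of the alkyne joins C5 and C2; C5 bears the oxazole ring and C2 bears a hydrogen. Two bonds form, N9-C5 and N6-C2, so a five-membered ring closes. The group that varies thus sits directly on an atom that gains a bond.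

What would one expect from the structures alone? The forecaster reasoned that the aryl group would conjugate with the azide and pull electron density out of it. It thought that this would lower the vacant orbital of the azide and make the bending of the azide cost less. The forecaster reasoned that a methyl group would do nothing to help that bending. The forecaster guessed that the 4-cyanophenyl member would have the lower barrier by a definite gap.

The setting, unless another is named: electronic energy, ωB97M-V/def2-TZVP//B3LYP-D3(BJ)/def2-SVP, the gas phase, with a barrier measured from the separated molecules. The blind forecast that the 4-cyanophenyl member would have the lower barrier does not hold: the barrier in electronic energy above the separated molecules at ωB97M-V/def2-TZVP//B3LYP-D3(BJ)/def2-SVP in the gas phase for the 4-cyanophenyl member, 18.3 kcal/mol, is higher than that for the methyl member, 16.4 kcal/mol. On the size of the gap, the blind forecast of 1.8 kcal/mol for the gap by which the 4-cyanophenyl member would lie below the other, both barriers taken in electronic energy above the separated molecules at ωB97M-V/def2-TZVP//B3LYP-D3(BJ)/def2-SVP in the gas phase, came out 3.7 kcal/mol too large. In the calculation, the barrier in electronic energy above the separated molecules at ωB97M-V/def2-TZVP//B3LYP-D3(BJ)/def2-SVP in the gas phase of the 4-cyanophenyl member lies 1.9 kcal/mol above that of the methyl member.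

Now look inside each transition state. By bond order is meant the Wiberg bond order in the IAO basis, by charge the IAO charge, at B3LYP-D3(BJ)/def2-SVP. The transition state is early in both members. The varied group stands on N9, and the bond at that atom is N9-C5; its partner is N6-C2. The two members are about the same in the mean share of their change in bond order that the two forming bonds have made and the charge on N9, all at the transition state.

What of the balance between the two bonds in the methyl member? At the transition state of the methyl member, N6-C2 and N9-C5 are about equally far along. How evenly do the bonds change across the pair? The synchronicity at the transition state of the 4-cyanophenyl member, 0.80, is smaller than that at the transition state of the methyl member, 1.00. At the end of the path, the reaction energy in electronic energy between the separate, relaxed molecules of the two sides at ωB97M-V/def2-TZVP//B3LYP-D3(BJ)/def2-SVP in the gas phase for the methyl member, -80.1 kcal/mol, is lower than that for the 4-cyanophenyl member, -71.9 kcal/mol.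

Now the two alkyne carbons at the transition state. The charge on C5 at the transition state of the 4-cyanophenyl member, -0.01 e, is more positive than that at the transition state of the methyl member, -0.05 e, and the charge on C2 at the transition state of the 4-cyanophenyl member, -0.16 e, is more positive than that at the transition state of the methyl member, -0.19 e. At the terminal nitrogen of the azide, the charge on N6 at the transition state of the 4-cyanophenyl member, -0.12 e, is more positive than that at the transition state of the methyl member, -0.17 e.

Does the barrier go along with the charge on N6 at the transition state?

In this pair the lower barrier in electronic energy above the separated molecules at ωB97M-V/def2-TZVP//B3LYP-D3(BJ)/def2-SVP in the gas phase goes with the more negative charge on N6 at the transition state.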